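On seeing `Cl[C:5]#[N+:8][N-:4]c1ccccc1.Brc1ccc([C:9]#[CH:7])cc1>>Cl[c:5]1[n:8][n:4](-c2ccccc2)[cH:7][c:9]1-c1ccc(Br)cc1`, a forecaster's first thought would be that a single turn of bond reorganization should close the five-membered ring.

As drawn, from left to right, this step is a 1,3-dipolar cycloaddition of a nitrile imine to an alkyne.

Which atoms meet? Partner A is `Cl[C:5]#[N+:8][N-:4]c1ccccc1`, which bears N4, C5 and N8, and partner B is `[CH:7]#[C:9]c1ccc(Br)cc1`, which bears C7 and C9. Partner A carries the chlorine on C5 and the phenyl group on N4, with N8 between them. Partner B ends in the terminal carbon C7, and its other alkyne carbon, C9, bears the bromophenyl group. Two bonds form, C5-C9 and N4-C7. The product holds a ring of five atoms: C5, N8, N4, C7 and C9.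

How hard should this pairing be? The forecaster reasoned that C5 and C7 would be the most reactive sites of their partners. It reasoned that joining C5 to the internal carbon C9 would give a poorer orbital match. The forecaster also expected the chlorine on C5 to come close to the bromophenyl group on C9. Both effects should raise the barrier. The forecaster assumed that the functional used for the energies would give a slightly higher barrier than the geometry method.

What should the transition state look like? The forecaster expected a strongly exothermic ring closure, and that should place the transition state on the early side. The forecaster argued that the barrier and the mismatched orientation would pull it toward a more balanced structure. The forecaster concluded that the transition state would be central.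

How long should the two new contacts be? The forecaster expected C5-C9 to be somewhat more developed because the carbon terminus should lead, and it expected N4-C7 to lag slightly.

Now the optimised saddle point, starting with the contact between the two carbons. The structure has a C5-C9 distance of 2.38 Å at the transition state. The forecast of 2.25 Å for C5-C9 was 0.13 Å too short, which counts as a hit.

The contact between nitrogen and carbon comes next, with an N4-C7 distance of 2.42 Å in the same structure. The forecast of 2.40 Å for N4-C7 was 0.02 Å too short, which counts as a hit. The finished ring has a C5-C9 distance of 1.43 Å at the product end of the path and an N4-C7 distance of 1.36 Å.

How far have the bonds come at that point? Charges are IAO charges and bond orders are Wiberg bond orders in the IAO basis, at B3LYP-D3(BJ)/def2-SVP. The new contacts carry a bond order of 0.19 for C5-C9 at the transition state and a bond order of 0.17 for N4-C7. The bonds that the partners bring along carry a bond order of 2.00 for C5-N8, a bond order of 1.43 for N8-N4 and a bond order of 2.61 for C9-C7. C5-C9 has covered 15% of the way to its product bond order, and N4-C7 has covered 13% of the way to its product bond order. On average the two forming bonds stand at 14% of their change in bond order. The blind forecast that the transition state would be central does not hold: this is an early transition state.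

Does charge pass from one partner to the other? The transition state has a net charge of 0.02 e on partner A at the transition state and a net charge of -0.02 e on partner B at the transition state. Atom by atom, the reactant end has C5 with a charge of -0.11 e at the reactant end of the path and N4 with a charge of -0.20 e. The transition state has C5 with a charge of -0.06 e at the transition state and N4 with a charge of -0.16 e. On the alkyne carbon at the terminus, the reactant end has C7 with a charge of -0.22 e at the reactant end of the path, and the transition state has C7 with a charge of -0.19 e at the transition state.

Energies come next. Barriers are counted from the complex of the two partners; unless something else is named they are given in electronic energy, in the gas phase, at ωB97M-V/def2-TZVP//B3LYP-D3(BJ)/def2-SVP. Which frontier orbitals lie closest? Partner A has the HOMO of partner A at -6.1 eV at B3LYP-D3(BJ)/def2-SVP and the LUMO of partner A at -2.4 eV at B3LYP-D3(BJ)/def2-SVP. Partner B has the HOMO of partner B at -6.5 eV at B3LYP-D3(BJ)/def2-SVP and the LUMO of partner B at -1.4 eV at B3LYP-D3(BJ)/def2-SVP. Across the two partners, the gap from the HOMO of partner B to the LUMO of partner A at B3LYP-D3(BJ)/def2-SVP, 4.1 eV, is smaller than the gap from the HOMO of partner A to the LUMO of partner B at B3LYP-D3(BJ)/def2-SVP, 4.7 eV.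

What does each partner pay to take on its shape at the saddle point? The electronic distortion energy of partner A at B3LYP-D3(BJ)/def2-SVP in the gas phase, 8.1 kcal/mol, is larger than that of partner B, 4.5 kcal/mol. Opposite that cost stands an electronic interaction energy of -10.8 kcal/mol between the two distorted partners at the transition state at B3LYP-D3(BJ)/def2-SVP in the gas phase.

What does the whole step release, and how high is the pass on the way there? Between its two ends the path has a -112.6 kcal/mol reaction energy in electronic energy between the minima at the two ends of the path at ωB97M-V/def2-TZVP//B3LYP-D3(BJ)/def2-SVP in the gas phase. The climb to the transition state comes out as an 8.8 kcal/mol barrier in electronic energy above the complex of the two partners at ωB97M-V/def2-TZVP//B3LYP-D3(BJ)/def2-SVP in the gas phase. The blind forecast of 16.0 kcal/mol for the barrier in electronic energy above the complex of the two partners at ωB97M-V/def2-TZVP//B3LYP-D3(BJ)/def2-SVP in the gas phase was 7.2 kcal/mol too high.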